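`C[Si](C)(C)[c:9]1c(=O)o[cH:4][cH:1][cH:2]1.[CH:7]#[CH:6]`

Let us start with what stands on the reacting atoms: C9 carries the trimethylsilyl group and is bonded to the ring carbonyl carbon, C4 is bonded to the ring oxygen and carries one hydrogen, and C6 and C7 of the alkyne carry only hydrogen. We write the reaction on the board: `C[Si](C)(C)[c:9]1c(=O)o[cH:4][cH:1][cH:2]1.[CH:7]#[CH:6]>>C[Si](C)(C)[C@:9]12C(=O)O[C@H:4]([CH:1]=[CH:2]1)[CH:6]=[CH:7]2`.

As drawn, from left to right, this step is a Diels-Alder reaction of a 2-pyrone with an alkyne.

Reading the drawing, we see that C9-C7 forms, C4-C6 forms, C2-C1 rises to a double bond, C9-C2 drops to a single bond and C1-C4 drops to a single bond, while the triple bond between C7 and C6 becomes a double bond.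

What should this cost? The forecaster reasoned that an alkyne with no activating substituent would be a poor partner. It expected the linear alkyne to bend considerably on the way to the transition state. The forecaster also expected the ring to surrender part of its delocalization as it puckered. It judged the net effect of the silyl group on the barrier to be small. The forecaster reasoned that trading pi bonds for two sigma bonds would favour the product. It expected the lost delocalization and the rigid bridged product to offset part of that gain.

Now we need numbers, and first a convention: unless something else is named, an energy here is an electronic energy at ωB97M-V/def2-TZVP on geometries from B3LYP-D3(BJ)/def2-SVP in the gas phase, and a barrier is counted from the separated molecules. For the climb to the saddle point, the calculation finds a 23.7 kcal/mol barrier in electronic energy above the separated molecules at ωB97M-V/def2-TZVP//B3LYP-D3(BJ)/def2-SVP in the gas phase. On that height, the blind forecast of 29.0 kcal/mol for the barrier in electronic energy above the separated molecules at ωB97M-V/def2-TZVP//B3LYP-D3(BJ)/def2-SVP in the gas phase came out 5.3 kcal/mol too high.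

Let us go through the kinds of energy. Zero-point energy is the vibrational energy that a molecule keeps even at absolute zero. Including it, we write down a 24.7 kcal/mol barrier in electronic energy with zero-point energy above the separated molecules at ωB97M-V/def2-TZVP//B3LYP-D3(BJ)/def2-SVP in the gas phase. The next line on the board is a 23.6 kcal/mol barrier in enthalpy above the separated molecules at ωB97M-V/def2-TZVP//B3LYP-D3(BJ)/def2-SVP in the gas phase.

Now we go on to free energy. Here we have a 35.4 kcal/mol barrier in free energy (harmonic, 1 atm) above the separated molecules at ωB97M-V/def2-TZVP//B3LYP-D3(BJ)/def2-SVP in the gas phase. With the low modes treated differently, we get a 35.4 kcal/mol barrier in free energy (low modes after Grimme, 1 atm) above the separated molecules at ωB97M-V/def2-TZVP//B3LYP-D3(BJ)/def2-SVP in the gas phase. The standard state is what we change next. That brings us to a 33.5 kcal/mol barrier in free energy (harmonic, 1 M) above the separated molecules at ωB97M-V/def2-TZVP//B3LYP-D3(BJ)/def2-SVP in the gas phase, and beside it stands a 33.5 kcal/mol barrier in free energy (low modes after Grimme, 1 M) above the separated molecules at ωB97M-V/def2-TZVP//B3LYP-D3(BJ)/def2-SVP in the gas phase.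

Next we keep the geometries and change the method. Keeping the structures of the saddle point and of the minima on both sides as B3LYP-D3(BJ)/def2-SVP gave them, the barrier in electronic energy above the separated molecules in the gas phase is 19.4 kcal/mol at B3LYP-D3(BJ)/def2-SVP, 18.5 kcal/mol at B3LYP-D3(BJ)/6-31G(d), 19.0 kcal/mol at PBE0-D3(BJ)/def2-TZVP, 23.1 kcal/mol at ωB97X-D/def2-SVP and 23.7 kcal/mol at ωB97M-V/def2-TZVP. Taking these one at a time, set against B3LYP-D3(BJ)/def2-SVP, B3LYP-D3(BJ)/6-31G(d)//B3LYP-D3(BJ)/def2-SVP moves the barrier, counted from the separated molecules, by 0.8 kcal/mol, which counts as about the same, both in electronic energy in the gas phase. Then, set against B3LYP-D3(BJ)/def2-SVP, PBE0-D3(BJ)/def2-TZVP//B3LYP-D3(BJ)/def2-SVP moves the barrier, counted from the separated molecules, by 0.4 kcal/mol, which counts as about the same, both in electronic energy in the gas phase. Finally, set against B3LYP-D3(BJ)/def2-SVP, ωB97X-D/def2-SVP//B3LYP-D3(BJ)/def2-SVP raises the barrier, counted from the separated molecules, by 3.7 kcal/mol, both in electronic energy in the gas phase.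

Where does the step lead? We arrive at a -36.4 kcal/mol reaction energy in electronic energy between the separate, relaxed molecules of the two sides at ωB97M-V/def2-TZVP//B3LYP-D3(BJ)/def2-SVP in the gas phase. The blind forecast of -27.0 kcal/mol for the reaction energy in electronic energy between the separate, relaxed molecules of the two sides at ωB97M-V/def2-TZVP//B3LYP-D3(BJ)/def2-SVP in the gas phase came out 9.4 kcal/mol too high. Along the path itself, the calculation has a -32.3 kcal/mol reaction energy in electronic energy between the minima at the two ends of the path at ωB97M-V/def2-TZVP//B3LYP-D3(BJ)/def2-SVP in the gas phase. We close the board with a -29.7 kcal/mol reaction energy in electronic energy between the minima at the two ends of the path at B3LYP-D3(BJ)/def2-SVP in the gas phase.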